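The bonds to be made in `CC(=O)[N-:1]/[N+:8](C)=[N:6]/C.C[C:9](CC#N)=[CH2:4]>>CC(=O)[N:1]1[N:8](C)[N:6](C)[CH2:4][C@:9]1(C)CC#N` are N6-C4 and N1-C9. The step drawn here, read from left to right, is a 1,3-dipolar cycloaddition of an azimine to an alkene. The azimine `C/[N:6]=[N+:8](\C)[N-:1]C(C)=O` is a chain of three nitrogens. N1, at one end, bears the acetyl group and the formal negative charge. N8, in the middle, bears a methyl group and the formal positive charge, and it is drawn double-bonded to N6, the other end of the chain, which bears a second methyl group. The alkene `[CH2:4]=[C:9](C)CC#N` has a terminal methylene carbon, C4, double-bonded to C9, and C9 bears a methyl group and a methylene that carries the cyano group. N6-N8 drops to a single bond, and C4-C9 drops to a single bond. The product `CC(=O)[N:1]1[N:8](C)[N:6](C)[CH2:4][C@:9]1(C)CC#N` has a five-membered ring that runs through N1, N8, N6, C4 and C9, and all three nitrogens are neutral as drawn. C9, now joined to N1, is drawn as a stereocentre. The zero of every barrier is the separated molecules; all barriers rest on electronic energies from B3LYP-D3(BJ)/def2-SVP; the structures are the gas-phase ones throughout, and a solvent model is laid on them in single-point calculations. In the gas phase this step's barrier is 4.2 kcal/mol; in a conductor-like polarizable continuum model of toluene it is 7.3 kcal/mol: a change of +3.1 kcal/mol. Among the steps counted for the class, 203 in all, the shift of the barrier has +2.3 kcal/mol as its median and +1.0 kcal/mol to +3.5 kcal/mol as the span of eight in ten; this step is one of the counted; it lies within that span. Where a further step of this class comes in, the class's rule gives that step's barrier in the conductor-like model of toluene as the one in the gas phase plus 2.3 kcal/mol, plus or minus 1.3 kcal/mol, the span's greatest distance from the median; such a margin leaves the continuum model's own error aside; with 1.3 kcal/mol of margin on 2.3 kcal/mol, eight cases of ten share the sign of the shift, while its size runs from +1.0 kcal/mol to +3.5 kcal/mol. Taking this step as the case, 4.2 kcal/mol plus 2.3 kcal/mol is 6.5 kcal/mol; in the conductor-like model of toluene the calculation finds 7.3 kcal/mol; the two lie 0.8 kcal/mol apart, inside the margin; had nothing been added, 3.1 kcal/mol would lie between the two. The path computed for this step runs through the exo saddle point. B3LYP-D3(BJ)/def2-SVP puts this step's gas-phase barrier too low: on the same geometries ωB97M-V/def2-TZVP gives 12.6 kcal/mol.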